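Question: which bonds change in `C/[N+:5]([CH2-:1])=[CH:3]\C#N.C[C:6]#[C:4]C#N>>C[N:5]1[CH2:1][C:4](C#N)=[C:6](C)[C@@H:3]1C#N`, what stands at the reacting atoms, what barrier does the step have in each of two kinds of calculation, and what is to be allowed for on a next step of its class?

As drawn, from left to right, this step is a 1,3-dipolar cycloaddition of an azomethine ylide to an alkyne.

Two bonds have to be made, C3-C6 and C1-C4, and none has to be broken outright: C6-C4 is a triple bond in the alkyne and stands as a double bond in the product, and C3-N5 goes from a double bond to a single bond. The ylide `[CH2-:1]/[N+:5](C)=[CH:3]/C#N` offers a chain of three atoms, C1, N5 and C3. C1 is a methylene end with a formal negative charge. N5 holds a formal positive charge and a methyl group, and is drawn with a double bond to C3. C3 carries one hydrogen and a cyano group, so both ends of the chain are carbons with hydrogen on them, and only C3 has a substituent beyond that. The alkyne `C[C:6]#[C:4]C#N` offers two reacting carbons: C6 bears a methyl group and C4 bears a cyano group. The pairing as drawn joins the methylene end C1 to the cyano-bearing C4, and the cyano-bearing C3 to the methyl-bearing C6.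

The product `C[C:6]1=[C:4](C#N)[CH2:1][N:5](C)[C@H:3]1C#N` holds a new five-membered ring of N5, C1, C4, C6 and C3, with its one double bond between C4 and C6. N5 is now a neutral ring nitrogen that keeps its methyl group, and C1 is a neutral ring methylene. C3 is a stereocentre, drawn as a single configuration, with hydrogen, a cyano group, N5 and C6 on it.

Barriers from the complex of the two partners, in electronic energy, in the gas phase, on geometries optimised at B3LYP-D3(BJ)/def2-SVP. From the separated molecules this step's barrier at B3LYP-D3(BJ)/def2-SVP reads -2.6 kcal/mol: the minus sign means that the saddle point lies below them; they first bind to a complex 9.9 kcal/mol below them, and from that complex the barriers here are counted. The depth of the complex is no sharp number here: in a double-zeta basis close partners borrow each other's basis functions, and that lowers both the complex and the transition state by a few kcal/mol against the separated molecules. The barrier of this step: 7.3 kcal/mol at B3LYP-D3(BJ)/def2-SVP; 7.4 kcal/mol at ωB97M-V/def2-TZVP; the move, +0.1 kcal/mol. That move has a median of +1.1 kcal/mol in its class (137 steps computed alike) and runs from 0.0 kcal/mol to +1.7 kcal/mol in eight of ten: this step lies inside that span. What to allow for on a next step of this class computed alike: 1.1 kcal/mol around the barrier at B3LYP-D3(BJ)/def2-SVP with the class's median added, as in eight of ten or more of these steps. This step's own sum, 8.4 kcal/mol, misses its barrier at ωB97M-V/def2-TZVP by 1.0 kcal/mol: within the allowance; without the median added the miss is 0.1 kcal/mol; this step is itself among the 137 steps counted.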